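The groups next to the reacting atoms can be read off the reaction as drawn, `N#CC[C:8](CC#N)=[S+:6][O-:4].FC(F)(F)C[C:5]#[CH:7]>>N#CC[C:8]1(CC#N)[S:6][O:4][C:5](CC(F)(F)F)=[CH:7]1`. As drawn, from left to right, this step is a 1,3-dipolar cycloaddition of a sulfine (a thiocarbonyl oxide) to an alkyne. The sulfine `N#CC[C:8](CC#N)=[S+:6][O-:4]` carries two cyanomethyl groups on C8, each a methylene unit ending in a cyano group. C8 bears no hydrogen and is doubly bonded to S6. S6 holds the formal positive charge, and O4, bonded to S6 alone, holds the formal negative charge. The alkyne `FC(F)(F)C[C:5]#[CH:7]` has two different ends: C7 is the terminal carbon and bears one hydrogen, whereas C5 bears a methylene group that links it to a trifluoromethyl group. Two bonds form: C8-C7 joins the sulfine carbon to the terminal alkyne carbon, and O4-C5 joins the sulfine oxygen to the substituted alkyne carbon. C8-S6 drops to a single bond, and C7-C5, a triple bond in the alkyne, is a double bond in the product. That product, `N#CC[C:8]1(CC#N)[S:6][O:4][C:5](CC(F)(F)F)=[CH:7]1`, carries no formal charge and contains a ring of five atoms, running through C8, S6, O4, C5 and C7. In it C8 has four single bonds: one to S6, one to C7 and one to each cyanomethyl group. Every structure stays as optimised in the gas phase; a solvent model changes the energy alone; as its zero a barrier has the separated molecules; the barriers told here are electronic energies, all at B3LYP-D3(BJ)/def2-SVP. This step has a barrier of 10.2 kcal/mol in the gas phase and one of 12.0 kcal/mol in a conductor-like polarizable continuum model of toluene; that makes a shift of +1.8 kcal/mol. With 695 steps of this class counted, the median of the shifts is +1.7 kcal/mol, and +0.9 kcal/mol to +2.3 kcal/mol is the span of eight in ten; this step, itself counted, lies within that span. When a further step of the class is taken up, its barrier in the gas phase plus 1.7 kcal/mol stands for the one in the conductor-like model of toluene, the margin being 0.8 kcal/mol, the farthest that the span runs from its median; the margin is on the shift alone, not on how true the continuum model is. Carried out on this step, the rule gives 10.2 kcal/mol plus 1.7 kcal/mol, that is 11.9 kcal/mol; the calculation in the conductor-like model of toluene gives 12.0 kcal/mol, so that 0.1 kcal/mol lies between the two, inside the margin; the barrier in the gas phase, left as it is, lies 1.8 kcal/mol from the value computed in the conductor-like model of toluene. Oxidised sulfur needs a larger basis than def2-SVP. On the same geometries the more reliable ωB97M-V/def2-TZVP gives this step a gas-phase barrier of 19.9 kcal/mol.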